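The first thought on seeing `O=[C:8]1[CH2:7][C:3](c2ccccc2)=[C:6](Cl)[CH2:4][O:1]1>>O=[C:8]=[O:1].Cl[C:6]([C:3](c1ccccc1)=[CH2:7])=[CH2:4]` would be of a ring that opens at two bonds in one event and lets a small molecule go. The step drawn here, read from left to right, is a retro-hetero-Diels-Alder loss of carbon dioxide from a 3,6-dihydro-2-pyranone to a diene. The left side holds a six-membered ring. C3 bears the phenyl group and C6 the chlorine, with a double bond between them. C8 is the carbonyl carbon, joined to O1 and C7. Two bonds break, C7-C8 and C4-O1. What has to be known is how far each has gone at the top of the path, and how high that top is.

The forecaster reasoned that breaking C4-O1 would put positive character on C4. That carbon should be allylic through the ring double bond, with further help from the phenyl group on C3. The forecaster assumed that O1 would take up the negative charge. C7-C8 was thought to have no comparable polar help. The forecaster concluded that C4-O1 would be the longer of the two bonds at the transition state, with C7-C8 stretched as well. It expected a barrier of the ordinary thermal kind, since two bonds would have to stretch a long way. It reasoned that the phenyl group and the driving force would ease that climb somewhat. The transition state should lie near the middle of the path, with both bonds stretched but the diene not yet planar and the carbon dioxide not yet linear.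

Is there a single saddle point to speak of at all? The optimised structure has a single imaginary frequency of 458i cm-1, and the path has a single stage.

How far has the carbon-carbon bond stretched? The calculation starts from C7-C8 measuring 1.52 Å at the reactant end of the path and arrives at C7-C8 measuring 1.72 Å at the transition state. On that distance, the forecast of 2.05 Å for C7-C8 was 0.33 Å too long.

And the carbon-oxygen bond? The path begins with C4-O1 measuring 1.42 Å at the reactant end of the path and comes to C4-O1 measuring 2.23 Å at the transition state. The forecast of 2.25 Å for C4-O1 was 0.02 Å too long, which counts as a hit.

Lengths alone leave open how much bonding remains, so the bond orders are needed. For these, the charges are IAO charges and the bond orders are of Wiberg's kind, in the IAO basis, at B3LYP-D3(BJ)/def2-SVP. The bond order of C7-C8 at the transition state, 0.66, is larger than that of C4-O1, 0.26. The other ring bonds have a bond order of 1.23 for C7-C3 at the transition state, a bond order of 1.52 for C6-C4 and a bond order of 1.51 for O1-C8. Next comes a bond order of 1.31 for C3-C6. How far has each breaking bond come? C7-C8 has covered 32% of the way to its product bond order, and C4-O1 has covered 72% of the way to its product bond order. On average the two breaking bonds stand at 52% of their change in bond order, with a synchronicity of 0.61 at the transition state. As to where the saddle point stands on the path, the blind forecast that the transition state would be central holds: the saddle point is central.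

That leaves the energies, and their terms have to be fixed beforehand: what follows is enthalpy at ωB97M-V/def2-TZVP on geometries from B3LYP-D3(BJ)/def2-SVP in the gas phase wherever nothing else is named, with each barrier counted from the reactant at its lowest located minimum. What is the balance between the two sides? The calculation arrives at a -1.3 kcal/mol reaction energy in enthalpy between the separate, relaxed molecules of the two sides at ωB97M-V/def2-TZVP//B3LYP-D3(BJ)/def2-SVP in the gas phase.

How high is the top, and does the answer depend on the method? Across the methods, the barrier in enthalpy above the reactant at its lowest located minimum in the gas phase, always with the saddle point and the minima on both sides as optimised at B3LYP-D3(BJ)/def2-SVP, comes to 36.5 kcal/mol at B3LYP-D3(BJ)/def2-SVP, 36.7 kcal/mol at B3LYP/6-31G(d), 40.5 kcal/mol at ωB97X-D/6-311+G(d,p), 41.9 kcal/mol at ωB97X-D/def2-TZVP and 42.6 kcal/mol at ωB97M-V/def2-TZVP. The blind forecast of 36.0 kcal/mol for the barrier in enthalpy above the reactant at its lowest located minimum at ωB97M-V/def2-TZVP//B3LYP-D3(BJ)/def2-SVP in the gas phase was 6.6 kcal/mol too low.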